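Seen with nothing but the structures, `N#CC[N:4]=[N+:2]=[N-:3].COC(=O)C1=CC(=O)[CH:1]=[CH:7]C1=O>>COC(=O)C1=CC(=O)[C@H:1]2[N:4](CC#N)[N:2]=[N:3][C@H:7]2C1=O` prompts one opening thought: a chain of three nitrogens is to close onto a carbon-carbon double bond of a six-membered ring. As drawn, from left to right, this step is a 1,3-dipolar cycloaddition of an azide to an alkene. Partner A is `N#CC[N:4]=[N+:2]=[N-:3]`, which bears N2, N3 and N4, and partner B is `COC(=O)C1=CC(=O)[CH:1]=[CH:7]C1=O`, which bears C1 and C7. In the drawing, N4 carries the cyanomethyl group, N3 bears no substituent, N2 has a formal positive charge and N3 a formal negative one. C1 and C7 each stand next to a ring carbonyl group. The ester group sits on the ring carbon beside the carbonyl group that neighbours C7. Two new bonds form, N4-C1 and N3-C7, and the new ring drawn in the product has five atoms. C1-C7 drops to a single bond and N4-N2 drops to a single bond, while the drawing keeps a double bond between N2 and N3.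

The forecaster reasoned that the double bond between C1 and C7 would be strongly electron-poor, with a carbonyl group on each carbon and the ester group lowering the acceptor orbital further. The forecaster judged the azide to be a moderate donor, so the filled orbital of the dipole and the empty orbital of the ring should carry the interaction. The forecaster expected a barrier lying between those of a plain alkene and of a strongly polarized partner. The cyano group on the methylene should weaken the donor slightly and nudge that barrier up.

For the two new bonds, the forecaster mistakenly placed the largest donor coefficient on the bare nitrogen N3, though in an azide it sits on the substituted nitrogen, here N4. The forecaster took C7 for the better acceptor site on the ground that its neighbouring carbonyl group is conjugated toward the ester group, a mistaken reason, since that carbonyl group activates the far alkene carbon, C1, and is only cross-conjugated with the ester. The forecaster reasoned that N3-C7 would be the more advanced bond and that N4-C1 would stay noticeably longer at the transition state. The forecaster concluded that both bonds would still be distant from their final lengths and that the transition state would be central.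

The discussion now turns to the calculation, and to the energy of the step. Unless something else is named, barriers are counted from the separated molecules and given in electronic energy, in the gas phase, at B3LYP-D3(BJ)/def2-TZVP//B3LYP-D3(BJ)/def2-SVP. The calculation first offers a barrier that comes to 7.5 kcal/mol in electronic energy above the separated molecules at B3LYP-D3(BJ)/def2-SVP in the gas phase. The reference figure for this discussion is a barrier that comes to 12.2 kcal/mol in electronic energy above the separated molecules at B3LYP-D3(BJ)/def2-TZVP//B3LYP-D3(BJ)/def2-SVP in the gas phase. The blind forecast of 16.0 kcal/mol for the barrier in electronic energy above the separated molecules at B3LYP-D3(BJ)/def2-TZVP//B3LYP-D3(BJ)/def2-SVP in the gas phase came out 3.8 kcal/mol too high. For the step as a whole, the calculation arrives at a reaction energy that comes to -15.0 kcal/mol in electronic energy between the separate, relaxed molecules of the two sides at B3LYP-D3(BJ)/def2-TZVP//B3LYP-D3(BJ)/def2-SVP in the gas phase.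

The barrier can be examined in its parts. Deforming the two partners carries a cost, and the electronic distortion energy of partner B at B3LYP-D3(BJ)/def2-SVP in the gas phase, 7.5 kcal/mol, is smaller than that of partner A, 23.1 kcal/mol. Against this cost stands an electronic interaction energy of -23.2 kcal/mol between the two distorted partners at the transition state at B3LYP-D3(BJ)/def2-SVP in the gas phase. The orbital energies enter with the HOMO of partner A at -7.9 eV at B3LYP-D3(BJ)/def2-SVP and the LUMO of partner B at -3.9 eV at B3LYP-D3(BJ)/def2-SVP. The gap from the HOMO of partner A to the LUMO of partner B at B3LYP-D3(BJ)/def2-SVP, 4.0 eV, is smaller than the gap from the HOMO of partner B to the LUMO of partner A at B3LYP-D3(BJ)/def2-SVP, 6.0 eV.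

Next comes the geometry of the transition state, where the two new bonds are the question. The optimised structure has N4-C1 measuring 2.06 Å at the transition state. The forecast of 2.35 Å for N4-C1 came out 0.29 Å too long. The second new bond appears with N3-C7 measuring 2.11 Å. The forecast of 2.10 Å for N3-C7 came out 0.01 Å too short, which counts as a hit. N3-C7 at the transition state, 2.11 Å, is longer than N4-C1, 2.06 Å. In the product the two bonds stand with N4-C1 measuring 1.48 Å at the product end of the path and N3-C7 measuring 1.50 Å.

Bonding and charge complete the description of this structure. The bond orders are of Wiberg's kind, in the IAO basis and the charges are IAO charges, at B3LYP-D3(BJ)/def2-SVP. The bond order of N4-C1 at the transition state, 0.37, and that of N3-C7, 0.38, are about the same. The bonds of the reacting frame stand at a bond order of 1.39 for N4-N2 at the transition state, a bond order of 2.11 for N2-N3 and a bond order of 1.41 for C1-C7. On N4 the path runs from a charge of -0.28 e on N4 at the reactant end of the path to a charge of -0.17 e on N4 at the transition state. Between the molecules, partner A has given up 0.03 e of charge at the transition state, and partner B has taken up 0.03 e of charge at the transition state.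

The course of the path remains. Along the path the bonds change in one stage, and along the path N4-C1 and N3-C7 change together. On average the two forming bonds stand at 40% of their change in bond order at the transition state. Concerning where on the path this structure stands, the blind forecast that the transition state would be central does not hold: the saddle point is early. On the same geometries the more reliable ωB97M-V/def2-TZVP gives this step a barrier of 13.5 kcal/mol and a reaction energy of -25.0 kcal/mol.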